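In the reaction as drawn, `CC(=O)/[CH:6]=[N+:7](/C)[O-:2].C[C:8]#[C:1]CO>>CC(=O)[C@H:6]1[N:7](C)[O:2][C:1](CO)=[C:8]1C`, an acetyl group and one hydrogen sit on C6 of the first molecule, and C6 is doubly bonded to N7, which bears a methyl group and O2. In the second molecule, a methyl group sits on C8 and a hydroxymethyl group on C1, the two ends of the triple bond. As drawn, from left to right, this step is a 1,3-dipolar cycloaddition of a nitrone to an alkyne. The nitrone carries a formal positive charge on N7 and a formal negative charge on O2, while the alkyne and the product carry no formal charges. The product is a single molecule with a five-membered ring of C6, N7, O2, C1 and C8. Two bonds form: C6-C8 joins the nitrone carbon to the alkyne carbon bearing the methyl group, and O2-C1 joins the nitrone oxygen to the alkyne carbon bearing the hydroxymethyl group. C6-N7 drops to a single bond, and C8-C1, triple in the alkyne, is the double bond of the ring. No pair of atoms comes apart in the drawing. C6 is a stereocentre in the product, with hydrogen, the acetyl group, N7 and C8 as its four neighbours. The two levels differ in how the energy is computed, not in the structures: the geometries are those of B3LYP-D3(BJ)/def2-SVP; electronic energies in the gas phase are used throughout; reaction energies are differences between the separate, relaxed molecules of the two sides. For this step the calculation gives a reaction energy of -47.8 kcal/mol at B3LYP-D3(BJ)/def2-SVP and of -40.6 kcal/mol at B3LYP-D3(BJ)/def2-TZVP; the shift is +7.2 kcal/mol. In this class, with 416 steps counted, the shift has its median at +7.6 kcal/mol; +6.4 kcal/mol to +8.9 kcal/mol holds eight of ten; this step, one of those counted, lies inside that span. With a further step of this class in hand, its reaction energy at B3LYP-D3(BJ)/def2-SVP plus 7.6 kcal/mol stands for the one at B3LYP-D3(BJ)/def2-TZVP, give or take 1.3 kcal/mol, that span's farthest reach from its median; that margin is on the change of level alone. This step by the rule: -47.8 kcal/mol plus 7.6 kcal/mol comes to -40.2 kcal/mol, where B3LYP-D3(BJ)/def2-TZVP gives -40.6 kcal/mol; the two values lie 0.4 kcal/mol apart, inside the margin.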